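What happens in this step, and how far does its barrier depend on the level of the calculation: `COC(=O)[C:8]1=[CH:5][C@@H:9]2[C:11](=O)[O:2][C@H:4]1[C:1](C)=[C:7]2SC>>COC(=O)[c:8]1[cH:5][cH:9][c:7](SC)[c:1](C)[cH:4]1.O=[C:11]=[O:2]`?

Two bonds have to break, C9-C11 and C4-O2, and every bond of the products joins atoms already bonded in the reactant. As drawn, from left to right, this step is a retro-Diels-Alder loss of carbon dioxide from the bicyclic adduct of a 2-pyrone and an alkyne.

In the reactant a six-membered carbocycle runs through C8, C5, C9, C7, C1 and C4, and a lactone bridge of two atoms, C11 and O2, spans it from C9 to C4. C9 and C4 are the bridgeheads, and each bears one hydrogen. C9 holds the carbonyl carbon C11, and C4 holds the ring oxygen O2. The carbocycle has two double bonds, C5-C8 and C7-C1. C8 carries the methyl ester group, C5 a hydrogen, C7 the methylthio group and C1 a methyl group. C4 is bonded to both C8 and C1, and C9 to both C5 and C7.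

With C9-C11 and C4-O2 broken, the bridge leaves as one molecule, carbon dioxide, in which O2-C11 rises to a double bond beside the carbonyl bond that C11 already has. The carbocycle becomes a benzene ring: C9-C5, C9-C7, C8-C4 and C4-C1 gain double-bond character, and C5-C8 and C7-C1 are now bonds of that ring. C9 and C4 each keep a ring hydrogen and hold nothing of the bridge.

The geometries come from B3LYP-D3(BJ)/def2-SVP; the barriers, electronic energies in the gas phase, count from the reactant at its lowest located minimum. From B3LYP-D3(BJ)/def2-SVP to B3LYP-D3(BJ)/def2-TZVP this step's barrier goes from 13.9 kcal/mol to 12.6 kcal/mol: by -1.3 kcal/mol. Eight of ten of the 357 steps of its class computed alike show a move between -2.0 kcal/mol and -1.3 kcal/mol, with a median of -1.6 kcal/mol: this step lies at the upper edge of that span. The rule to carry over to a next step of this class computed alike: barrier at B3LYP-D3(BJ)/def2-SVP plus the class's median gives the barrier at B3LYP-D3(BJ)/def2-TZVP, within 0.4 kcal/mol for eight of ten or more of the steps counted. With nothing added this step's barriers at B3LYP-D3(BJ)/def2-SVP and at B3LYP-D3(BJ)/def2-TZVP lie 1.3 kcal/mol apart; with the median added the sum reads 12.3 kcal/mol and misses by 0.3 kcal/mol: within the allowance. This step is one of the 357 steps counted.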